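`[H]/N=[C:9](/C)[C:1](=C)/[N:2]=[N:7]/N`

Bonds made and broken in this step: C9-N7 forms and C1-C9 breaks. That is the whole skeleton change, and the rest is bookkeeping of double bonds.

The reactant is `[H]/N=[C:9](/C)[C:1](=C)/[N:2]=[N:7]/N`. C9 is the imine carbon, carrying a methyl group and the imine nitrogen, and it is attached to C1. C1 also carries a terminal methylene and N2. N2 is double-bonded to N7, and N7 bears an amino group. The product is `[H]/N=[C:9](/C)[N:7](N)[N:2]=[C:1]=C`. Here C9, with its methyl and imine nitrogen untouched, is attached to N7. So the whole imidoyl group has moved from carbon to nitrogen across the C1, N2, N7 chain. Along the way C1-N2 rises to a double bond, which leaves C1 with two cumulated double bonds, and N2-N7 drops to a single bond.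

At the saddle point the reacting atoms C9, C1, N2 and N7 form a ring of four atoms. The saddle point and the minima on both sides of it were optimised at B3LYP-D3(BJ)/def2-SVP; the other levels are single points on that set of structures.

Questions for myself. How high is the barrier for this migration? How far does the number differ between these levels? Which way does each change of level push it?

Convention for what comes next: energies are given in electronic energy at B3LYP-D3(BJ)/def2-SVP in the gas phase, unless something else is named, and a barrier is counted from the minimum at the reactant end of the path.

Shifts, taking the levels by name, starting with the same method minus its dispersion term. In electronic energy in the gas phase, the change from B3LYP-D3(BJ)/def2-SVP to B3LYP/def2-SVP//B3LYP-D3(BJ)/def2-SVP moves the barrier, counted from the minimum at the reactant end of the path, by 0.8 kcal/mol, which counts as about the same. Next comes the change to another method with the triple-zeta basis set: in electronic energy in the gas phase, the change from B3LYP-D3(BJ)/def2-SVP to M06-2X/def2-TZVP//B3LYP-D3(BJ)/def2-SVP raises the barrier, counted from the minimum at the reactant end of the path, by 4.7 kcal/mol. And for the remaining one, in electronic energy in the gas phase, the change from B3LYP-D3(BJ)/def2-SVP to ωB97M-V/def2-TZVP//B3LYP-D3(BJ)/def2-SVP raises the barrier, counted from the minimum at the reactant end of the path, by 5.0 kcal/mol.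

Now the barriers themselves, same order: with the saddle point and the minima on both sides kept as optimised at B3LYP-D3(BJ)/def2-SVP, the barrier in electronic energy above the minimum at the reactant end of the path in the gas phase comes to 76.9 kcal/mol at B3LYP-D3(BJ)/def2-SVP, 77.6 kcal/mol at B3LYP/def2-SVP, 81.6 kcal/mol at M06-2X/def2-TZVP and 81.9 kcal/mol at ωB97M-V/def2-TZVP.

Reaction energies go in a separate paragraph, again level by level. How do the two end minima stand relative to each other? For the geometry's own level the calculation finds a 21.5 kcal/mol reaction energy in electronic energy between the minima at the two ends of the path at B3LYP-D3(BJ)/def2-SVP in the gas phase. The dispersion-free single points come out as a 21.6 kcal/mol reaction energy in electronic energy between the minima at the two ends of the path at B3LYP/def2-SVP//B3LYP-D3(BJ)/def2-SVP in the gas phase. The third entry in my notes is a 22.0 kcal/mol reaction energy in electronic energy between the minima at the two ends of the path at M06-2X/def2-TZVP//B3LYP-D3(BJ)/def2-SVP in the gas phase. The fourth entry is a 24.5 kcal/mol reaction energy in electronic energy between the minima at the two ends of the path at ωB97M-V/def2-TZVP//B3LYP-D3(BJ)/def2-SVP in the gas phase.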